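`C[C@@H:4]1[N:7]=[N:1][CH2:8][CH:2]=[C:3]1Br>>C/[CH:4]=[C:3](/Br)[CH:2]=[CH2:8].[N:7]#[N:1]`

`C[C@@H:4]1[N:7]=[N:1][CH2:8][CH:2]=[C:3]1C1CC1>>C/[CH:4]=[C:3](/C1CC1)[CH:2]=[CH2:8].[N:7]#[N:1]`

The two reactions drawn here belong to one class: read from left to right, each is a retro-Diels-Alder loss of dinitrogen from a 3,6-dihydropyridazine to a diene.

One swap separates the two structures: the bromo member has a bromine atom on C3, and the cyclopropyl member has a cyclopropyl ring there, attached through one of its ring carbons. Everything else is drawn alike. Each reactant is a six-membered ring holding two neighbouring nitrogens joined by a double bond, plus one carbon-carbon double bond. Going round the ring: C4, N7, N1, C8, C2, C3, and back to C4. C4 is a stereocentre carrying a methyl group and a hydrogen; C8 is a methylene. Both members react the same way as drawn. C4-N7 and C8-N1 break. N1-N7 rises to a triple bond, C4-C3 rises to a double bond, C2-C8 rises to a double bond, and C3-C2 drops to a single bond. The changed group sits on C3, which keeps the same neighbouring atoms throughout. C3 stands next to C4, which gives up its bond to nitrogen, and two bonds from C8. The products: dinitrogen from N1 and N7, plus an open-chain diene running C8, C2, C3, C4 and on to the methyl carbon, with the bromine or the cyclopropyl ring on C3.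

Which barrier is the lower is said only for gaps over 1.0 kcal/mol; the level B3LYP-D3(BJ)/def2-SVP and the gas phase apply to every barrier here; one set of geometries, from B3LYP-D3(BJ)/def2-SVP, serves both kinds of energy, and the harmonic frequencies come from there too; a barrier means, for both members, the height above the reactant at its lowest located minimum; to get the zero-point-corrected energy, the harmonic vibrations' zero-point energy is added to the electronic energy.

In electronic energy one finds a barrier of 13.1 kcal/mol for the bromo member and of 14.1 kcal/mol for the cyclopropyl member; with 1.0 kcal/mol between the two, the barriers are too close to call.

In the zero-point-corrected energy, the bromo member has a barrier of 11.0 kcal/mol and the cyclopropyl member one of 12.1 kcal/mol, a gap of 1.1 kcal/mol with the bromo member as the lower.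

The bromo member's barrier moves by -2.1 kcal/mol from electronic energy to the zero-point-corrected energy, the cyclopropyl member's by -2.0 kcal/mol; the gap, the cyclopropyl member's barrier less the bromo member's, goes from +1.0 kcal/mol to +1.1 kcal/mol: a move of 0.1 kcal/mol.

Taking the counted pairs of the class together, 315 pairs of 253 reactions, barriers move by 1.8 kcal/mol in the median, gaps by 0.1 kcal/mol, each taken without its sign; in eight of ten pairs the gap moves by 0.3 kcal/mol at most; 144 of the pairs have a gap that is called in electronic energy: in the zero-point-corrected energy the order is kept in 131 of these, turned round in none and too close to call in 13; this pair is among those counted.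

With a further pair of the class in view, what the gap is in electronic energy serves as the estimate in the zero-point-corrected energy, and eight of ten stay within 0.3 kcal/mol of that; a barrier by itself moves by 1.8 kcal/mol in the median, at least twice as far as a gap (0.1 kcal/mol); what is counted is what the change of the kind of energy does to a pair's gap, not the error of the harmonic treatment.

For this pair the gap's move is 0.1 kcal/mol: within the 0.3 kcal/mol that covers eight cases of ten; too close to call in electronic energy, the pair's order is called in the zero-point-corrected energy: the bromo member has the lower barrier.

How often such an estimate holds was counted on some computed cases of the class; for further cases it may hold less often.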